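In `C=[C:2](C)[C:5](=[O:6])[N:4]=[C:7](N)N>>C=[C:2](C)[C:7](N)(N)[N:4]=[C:5]=[O:6]` the bond to be made is C7-C2 and the bond to be broken is C5-C2. The steps classed with this one are steps that start from one molecule, taken from two public data sets and computed anew; they share one pattern of bonds with it: a carbon-carbon bond forms, a carbon-carbon bond breaks, a carbon-nitrogen single bond becomes a double bond and a carbon-nitrogen double bond becomes a single bond. The sorting looks at the changing bonds and at which of them share an atom, at nothing beyond in the molecule; the members hold up to 10 non-hydrogen atoms. The reactant is an acylguanidine with an alkene carbon on its acyl end. C5 is the carbonyl carbon, double-bonded to O6 and single-bonded to N4 and to C2. C2 is an alkene carbon that bears a methylene end and a methyl group, and its third neighbour is C5. N4 has two neighbours, C5 by a single bond and C7 by a double bond. C7 is the guanidine carbon: beyond N4 it bears two amino groups, and in the reactant it has no bond to C2. In the same step as the exchange at C2, C5-N4 rises to a double bond and C7-N4 drops to a single bond. Four of the five labelled atoms form a ring at the saddle point, and the fifth lies outside it. The product is an isocyanate: C5 now bears only N4 and O6, each by a double bond, and C7 has become a saturated carbon with four single bonds, to C2, to N4 and to its two amino groups. Measured from the minimum at the reactant end of the path, the two barriers share one level, B3LYP-D3(BJ)/def2-SVP in the gas phase, which also gave geometries and harmonic frequencies; in this class one molecule passes through the saddle point. No vibration is ever at rest; what all of them keep at absolute zero is the zero-point energy, and its change enters the barrier. This step's barrier is 74.6 kcal/mol in electronic energy and 72.4 kcal/mol with zero-point energy: a correction of -2.2 kcal/mol. In the 139 steps counted for this class the median correction is -2.6 kcal/mol, four in five from -3.7 kcal/mol to -1.7 kcal/mol; this step's correction lies inside that range. With 2.6 kcal/mol taken off, the electronic barrier met the barrier with zero-point energy within 1.1 kcal/mol in at least four of five counted steps; the same serves for a further step of the class. What the median correction gives here, 72.0 kcal/mol, misses the computed 72.4 kcal/mol by 0.4 kcal/mol: inside the margin.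

How often such an estimate holds was counted on some computed cases of the class; for further cases it may hold less often.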